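Bonds to make and break, reading from `C/[N:2]=[C:7](C)/[CH:8]=[CH:5]/C>>C[N:2]1[C:7](C)=[CH:8][CH:5]1C`: C5-N2 forms, and no bond breaks outright. What is called its class here: steps of two public data sets, computed anew, whose bonds form, break and change in order between the same elements and in the same pattern as this one's.

The reactant is an open-chain unsaturated imine built on a four-atom chain N2, C7, C8, C5: a double bond between N2 and C7, a single bond between C7 and C8, a double bond between C8 and C5. The two ends of that chain, N2 and C5, are the atoms that get joined. Beyond the chain there are three methyl groups and two hydrogens. N2 carries one methyl group and no hydrogen. C7 also carries one methyl group and no hydrogen. C8 carries one hydrogen and nothing else. C5 carries one hydrogen and one methyl group. Across the double bond between C8 and C5, the drawn structure has C7 and the methyl group of C5 trans to each other. Nothing leaves and nothing comes in: one molecule becomes one molecule, and the two are isomers. No hydrogen changes place either; C8 and C5 each hold the same hydrogen on both sides of the arrow.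

Three bonds change order. C8-C5 drops to a single bond. C7-C8 rises to a double bond. C7-N2 drops to a single bond. At the saddle point the reacting atoms N2, C7, C8 and C5 form a ring of four atoms.

The product is an azetine: a four-membered ring closed by the new C5-N2 bond, with its one double bond now between C7 and C8. N2 is a ring nitrogen bonded to three carbons, and C5 is a saturated ring carbon bearing its methyl group and hydrogen, drawn with no configuration.

On geometries from B3LYP-D3(BJ)/def2-SVP throughout: electronic energies in the gas phase, with barriers from the minimum at the reactant end of the path. At M06-2X/def2-TZVP this step's barrier is 44.7 kcal/mol, at ωB97M-V/def2-TZVP 43.1 kcal/mol: a move by -1.6 kcal/mol. Over 261 steps of the class, computed alike, that change has a median of -1.6 kcal/mol; its middle eight tenths run from -2.2 kcal/mol to -1.2 kcal/mol: this step lies inside that span. For a next step of this class computed alike: add the class's median to the barrier at M06-2X/def2-TZVP and allow for 0.6 kcal/mol: in eight of ten or more of these steps the sum lay that near the barrier at ωB97M-V/def2-TZVP. On this step itself 44.7 kcal/mol with the median added gives 43.1 kcal/mol, 0.0 kcal/mol from the 43.1 kcal/mol at ωB97M-V/def2-TZVP: within that allowance; with nothing added the two barriers lie 1.6 kcal/mol apart; this step is itself among the 261 steps counted.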